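Notes to self, one ring closure. The forecaster could see the structures, the bonds that change, the level and the medium; it could see no number of the calculation, neither an energy nor a distance.

The step as drawn: `C1CC1[c:2]1[n:8][n:1][cH:9][n:5][n:11]1.[CH:4]#[CH:6]>>C1CC1[C@@:2]12[N:8]=[N:1][C@@H:9]([N:5]=[N:11]1)[CH:4]=[CH:6]2`. As drawn, from left to right, this step is a Diels-Alder reaction of an azine with an alkyne. Partner A is `[cH:9]1[n:1][n:8][c:2](C2CC2)[n:11][n:5]1`, which bears N1, C2, N5, N8, C9 and N11, and partner B is `[CH:4]#[CH:6]`, which bears C4 and C6.

Reading the drawing first. Partner A is a six-membered ring with four nitrogens and two carbons. C2 carries the cyclopropyl group and C9 carries a hydrogen. Two bonds form, C9-C4 and C2-C6, so the two carbons of partner B bridge C2 and C9 and the product is bicyclic. The product drawing has double bonds at N1-N8, N5-N11 and C4-C6.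

Now the reasoning from the structures alone. The forecaster reasoned that the cyclopropyl group on C2 would be a mild electron donor. C2 should then be less electrophilic than the unsubstituted C9, and the group should push the alkyne carbon away from C2. The forecaster concluded that C9-C4 would be the shorter of the two forming bonds at the transition state. The forecaster argued that the barrier should stay clear of low values, since partner B would bring no activating group. It reasoned that the donor would also raise the acceptor orbital of the ring. The forecaster expected the transition state to be early, since the adduct should gain limited stabilisation over the reactants and the forming bonds should still be long; the first reason is mistaken, as by the Hammond postulate less stabilisation points to a later transition state.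

On to the calculation, with the geometry as the opening question. The path runs in one stage. The saddle point has C9-C4 measuring 2.12 Å at the transition state, and the forecast of 2.16 Å for C9-C4 turned out 0.04 Å too long, which counts as a hit. On the substituted side, the optimised structure has C2-C6 measuring 2.20 Å. The forecast of 2.32 Å for C2-C6 turned out 0.12 Å too long, which counts as a hit. C9-C4 at the transition state, 2.12 Å, is shorter than C2-C6, 2.20 Å. For comparison, the closed adduct has C9-C4 measuring 1.49 Å at the product end of the path and C2-C6 measuring 1.49 Å.

Next question: how far have those two bonds come? Ground rule for this part: the charges are IAO charges and the bond orders are of Wiberg's kind, in the IAO basis, at B3LYP-D3(BJ)/def2-SVP. The saddle point carries a C9-C4 bond order of 0.35 at the transition state and a C2-C6 bond order of 0.31. C9-C4 stands at 34% of its change in bond order, and C2-C6 stands at 30% of its change in bond order. The two forming bonds have made 32% of their change in bond order on average. The blind forecast that the transition state would be early holds: this is an early transition state. At the transition state, C9-C4 and C2-C6 are about equally far along.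

The rest of the ring, at that same point. The two nitrogen pairs stand at an N5-N11 bond order of 1.60 at the transition state and an N1-N8 bond order of 1.61. On one flank of the ring there is a C9-N5 bond order of 1.25 beside an N11-C2 bond order of 1.23. The other flank has a C9-N1 bond order of 1.24 beside an N8-C2 bond order of 1.22. Partner B still shows a C4-C6 bond order of 2.55.

Charges, each atom beside its own starting value. The path takes us from C4 with a charge of -0.20 e at the reactant end of the path to C4 with a charge of -0.16 e at the transition state. Its neighbour runs from C6 with a charge of -0.19 e at the reactant end of the path to C6 with a charge of -0.16 e at the transition state. In the ring, the calculation goes from C2 with a charge of 0.23 e at the reactant end of the path to C2 with a charge of 0.20 e at the transition state. The opposite ring carbon goes from C9 with a charge of 0.07 e at the reactant end of the path to C9 with a charge of 0.05 e at the transition state. Counted by partner, partner B has given up 0.07 e of charge at the transition state, and partner A has taken up 0.07 e of charge at the transition state.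

Energies close these notes. Unless the sentence names something else, read every energy as electronic energy at B3LYP-D3(BJ)/def2-TZVP on geometries from B3LYP-D3(BJ)/def2-SVP in the gas phase and every barrier as measured from the complex of the two partners. Orbitals come ahead of the barrier. Partner A has the HOMO of partner A at -6.4 eV at B3LYP-D3(BJ)/def2-SVP and the LUMO of partner A at -2.9 eV at B3LYP-D3(BJ)/def2-SVP. Partner B has the HOMO of partner B at -8.0 eV at B3LYP-D3(BJ)/def2-SVP and the LUMO of partner B at 1.0 eV at B3LYP-D3(BJ)/def2-SVP. The gap from the HOMO of partner B to the LUMO of partner A at B3LYP-D3(BJ)/def2-SVP, 5.0 eV, is smaller than the gap from the HOMO of partner A to the LUMO of partner B at B3LYP-D3(BJ)/def2-SVP, 7.4 eV.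

The step as a whole comes to a -30.5 kcal/mol reaction energy between the minima at the two ends of the path, in electronic energy at B3LYP-D3(BJ)/def2-TZVP//B3LYP-D3(BJ)/def2-SVP in the gas phase. The climb itself is a 20.9 kcal/mol barrier above the complex of the two partners, in electronic energy at B3LYP-D3(BJ)/def2-TZVP//B3LYP-D3(BJ)/def2-SVP in the gas phase. The blind forecast of 22.0 kcal/mol for the barrier in electronic energy above the complex of the two partners at B3LYP-D3(BJ)/def2-TZVP//B3LYP-D3(BJ)/def2-SVP in the gas phase turned out 1.1 kcal/mol too high, which counts as a hit.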